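What sits at the reacting atoms? On the left stands the terminal alkyne `CC(C)(c1cccc(F)c1)[C:4]#[CH:5]`: C5 carries a hydrogen, and C4 carries a quaternary carbon bearing two methyl groups and a meta-fluorophenyl ring. Beside it stands `C[S:2][OH:7]`, in which S2 carries a methyl group and O7 carries H7. The right side holds one molecule, `CC(C)(c1cccc(F)c1)/[CH:4]=[CH:5]/[S@@:2](C)=[O:7]`.

The step drawn here, read from left to right, is a syn addition of a sulfenic acid to an alkyne over five centres, giving the vinyl sulfoxide.

Which bonds are new, and which are gone? Two bonds form and one breaks. The new bond C4-H7 places on C4 the hydrogen that O7 holds on the left. The new bond C5-S2 joins the sulfur to the terminal carbon of the alkyne. O7-H7 is the bond that breaks, in the same step. C4-C5 is drawn as a triple bond on the left and as a double bond on the right. The sulfur-oxygen bond is drawn as a single bond on the left and as a double bond on the right.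

What does the drawing give the two former alkyne carbons and the sulfur? C4 and C5 each bear one hydrogen in the product, the former H7 on C4 and the original hydrogen on C5. Across the double bond, S2 and the quaternary carbon stand on opposite sides, which makes the alkene the E form. S2 bears a stereo mark in the product, and the drawing of the left side gives it none.

Both reaction energies are differences between the separate, relaxed molecules of the two sides, product side less reactant side; the class is one in which two molecules become one; everything here is at B3LYP-D3(BJ)/def2-SVP in the gas phase, the geometries and harmonic frequencies too; free energies are for ideal gases at 298.15 K, each species at 1 atm. This step's reaction energy: -26.3 kcal/mol in electronic energy, -10.8 kcal/mol in free energy; the correction is +15.5 kcal/mol. The entropy term alone comes to +13.4 kcal/mol: the product is one molecule where two moved and turned freely, and that motion is now vibration; zero-point energy and thermal enthalpy make up the other +2.1 kcal/mol of the correction. For the 22,021 computed steps of whatever class in which two molecules become one, the largest with 28 non-hydrogen atoms, the correction has a median of +18.1 kcal/mol, and four in five lie between +16.1 kcal/mol and +19.7 kcal/mol; where no class is known, add 18.1 kcal/mol to the electronic reaction energy and keep a margin of 2.0 kcal/mol. The margin is too narrow for some kinds of joining, though, whose correction is only about 15 kcal/mol. The 289 steps counted for this class have their median correction at +15.2 kcal/mol, and four in five of the corrections lie between +14.0 kcal/mol and +16.5 kcal/mol; this step lies inside that range. To estimate the reaction energy in free energy of a further step of this class, add 15.2 kcal/mol to its electronic reaction energy and allow 1.3 kcal/mol, as far as that range reaches from the median; both margins are on the correction between the two kinds of energy, neither on the level's own error. This step by the coarser rule: -8.2 kcal/mol, against -10.8 kcal/mol from the calculation, a gap of 2.6 kcal/mol, outside that rule's margin of 2.0 kcal/mol. With the class's median instead, -26.3 kcal/mol plus 15.2 kcal/mol makes -11.1 kcal/mol, 0.3 kcal/mol away from the computed -10.8 kcal/mol, inside the class's margin of 1.3 kcal/mol; here the class's rule comes nearer.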